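Here is the reaction on the board, `[CH:7]#[N+:1][S-:6].C/[CH:3]=[N:8]/c1ccccc1>>C[C@H:3]1[S:6][N:1]=[CH:7][N:8]1c1ccccc1`. C7-N8 and S6-C3 are the two bonds we have to make, and nothing has to break outright. C7-N1 drops to a double bond, and N8-C3 drops to a single bond. The product, `C[C@H]1SN=CN1c1ccccc1`, carries a five-membered ring.

Now we make one change. We take away the hydrogen on C7 and put a difluoromethyl group there, which gives us `FC(F)[C:7]#[N+:1][S-:6]`, and we leave the other partner, `C/[CH:3]=[N:8]/c1ccccc1`, exactly as it stands. The group sits directly on C7, one end of the new bond C7-N8. The other new bond, S6-C3, is reached from C7 through N1.

So we have some questions to put to the two members. How high is each barrier? What happens at C7 at the transition state? What happens at the far end, at S6 and C3? How evenly do the two new bonds form? And where does each member end up?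

We begin with the energies, and we agree on one convention: barriers are counted from the separated molecules; unless something else is named they are given in electronic energy, in the gas phase, at ωB97M-V/def2-TZVP//B3LYP-D3(BJ)/def2-SVP. In the calculation, going from the hydrogen member to the difluoromethyl member lowers the barrier in electronic energy above the separated molecules at ωB97M-V/def2-TZVP//B3LYP-D3(BJ)/def2-SVP in the gas phase by 3.9 kcal/mol, from 2.7 kcal/mol to -1.2 kcal/mol.

Let us turn to the two transition states, and settle our terms for them: the bond orders are of Wiberg's kind, in the IAO basis and the charges are IAO charges, at B3LYP-D3(BJ)/def2-SVP. As for their place on the path, the transition state is early in both members.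

We start at the atom that carries the group. What charge does C7 hold in each member? Here the charge on C7 at the transition state of the difluoromethyl member, 0.11 e, is more positive than that at the transition state of the hydrogen member, 0.01 e.

Then we walk around to S6-C3 and to N8. How far have the forming bonds come on average, and what charges do these atoms carry? Our comparison of the two gives this finding: the two members are about the same in the mean share of their change in bond order that the two forming bonds have made, the charge on S6, the charge on N8 and the charge on C3, all at the transition state.

How evenly are C7-N8 and S6-C3 changing within each member? For this pair, the synchronicity at the transition state of the difluoromethyl member, 0.72, is smaller than that at the transition state of the hydrogen member, 0.79.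

Where does each member end? The difluoromethyl member arrives at `C[C@@H]1SN=C(C(F)F)N1c1ccccc1`, and for the two steps the reaction energy in electronic energy between the separate, relaxed molecules of the two sides at ωB97M-V/def2-TZVP//B3LYP-D3(BJ)/def2-SVP in the gas phase for the difluoromethyl member, -53.4 kcal/mol, is lower than that for the hydrogen member, -49.1 kcal/mol.

Finally we go back to the barriers: the barrier in electronic energy above the separated molecules at B3LYP-D3(BJ)/def2-SVP in the gas phase for the hydrogen member, -1.2 kcal/mol, is higher than that for the difluoromethyl member, -5.2 kcal/mol.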